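The bonds to be made in `C=C[C:5]#[N+:3][O-:8].COC[C:2]#[N:1]>>C=C[c:5]1[n:3][o:8][c:2](COC)[n:1]1` are two: C5-N1 joins the carbon of the nitrile oxide to the nitrogen of the nitrile, and O8-C2 joins the oxide oxygen to the nitrile carbon. One molecule is a nitrile oxide, in which C5 is triple-bonded to N3, and N3, with its formal positive charge, is singly bonded to O8, with its formal negative charge. A vinyl group sits on C5. The other molecule is methoxyacetonitrile, in which C2 is triple-bonded to N1 and carries a methylene group, whose other bond goes to the oxygen of a methoxy group. No bond is drawn as breaking outright: the triple bonds C5-N3 and N1-C2 each drop to a double bond. What is new in the product is a ring of five atoms, made up of two carbons, two nitrogens and one oxygen. There C5 bears the vinyl group between N1 and N3, C2 bears the methoxymethyl group between N1 and O8, and N3 and O8 have lost their formal charges.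

We have computed 33 reactions of this reaction's class ourselves and counted them into a card (a summary in numbers, counted over reactions of one class); as drawn, each of them is a 1,3-dipolar cycloaddition of a nitrile oxide to a nitrile; these reactions all pair a nitrile oxide with a nitrile whose cyano group stands on a saturated carbon or an aromatic ring, a cyanoformate ester, a carbamoyl cyanide, a sulfonyl cyanide, or an N,N-disubstituted cyanamide; each holds 8 to 11 non-hydrogen atoms in all. A barrier counts from the separated molecules; all energies are electronic, at ωB97M-V/def2-TZVP//B3LYP-D3(BJ)/def2-SVP in the gas phase. With 10.7 kcal/mol as their median, eight of ten of the card's barriers fall between 8.6 kcal/mol and 14.1 kcal/mol. The card's test on itself: each member is left out in turn and given the median of the others; the mean absolute error is 1.8 kcal/mol, and 61% of the estimates lie within two kcal/mol. For this reaction, left out of the count, the card says 10.8 kcal/mol. This reaction's own calculation finds a barrier of 10.6 kcal/mol. This reaction's barrier falls inside the span of eight of ten of the card's barriers. The estimate missed by 0.2 kcal/mol, too high; that is smaller than the card's mean error of 1.8 kcal/mol. At the saddle point, C5-N1: between 1.97 Å and 2.09 Å in eight of ten of the card's reactions, 2.03 Å by the card's estimate, 2.03 Å in the calculation; O8-C2: between 2.19 Å and 2.51 Å in eight of ten of the card's reactions, 2.29 Å by the card's estimate, 2.22 Å in the calculation.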